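One starting pair, two ways to close a ring, and the sceptic's first task is to ask what a drawing alone can settle. The pair is `Clc1ccc([N:5]=[N+:4]=[N-:7])cc1` and `Br[C:8]#[CH:2]`. In the molecule with the nitrogen chain, N5 carries the chlorinated benzene ring, N4 stands in the middle and N7 is the terminal atom. In the other molecule, C8 carries the bromine atom and C2 carries the hydrogen. Both ends of the chain have to bond to the two carbons, and there are exactly two ways to pair them.

One way is drawn `Clc1ccc([N:5]=[N+:4]=[N-:7])cc1.Br[C:8]#[CH:2]>>Clc1ccc(-[n:5]2[n:4][n:7][c:8](Br)[cH:2]2)cc1`. Here N5-C2 forms and N7-C8 forms. The carbon with the bromine atom ends up at the terminal nitrogen, in `Clc1ccc(-n2cc(Br)nn2)cc1`; this is the substituted carbon at terminal nitrogen path. The other way is drawn `Clc1ccc([N:5]=[N+:4]=[N-:7])cc1.Br[C:8]#[CH:2]>>Clc1ccc(-[n:5]2[n:4][n:7][cH:2][c:8]2Br)cc1`. Here N5-C8 forms and N7-C2 forms. The carbon with the bromine atom ends up at the nitrogen that carries the benzene ring, in `Clc1ccc(-n2nncc2Br)cc1`; this is the substituted carbon at substituted nitrogen path. Each product holds a ring of five atoms, three nitrogens and two carbons. The same atoms enter both, and the two products differ only in the position of the bromine atom on that ring.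

The drawings end there. They name the bonds; they give no transition state and no energy. So what has to be known? How far has each new bond come at each transition state, and is one of the pair out in front? How high is each barrier? Are the two barriers far enough apart to tell the paths apart at all? And do the transition states differ in any other respect?

Progress along a bond needs a measure, and in what comes the bond orders are of Wiberg's kind, in the IAO basis, at B3LYP-D3(BJ)/def2-SVP. Start with the path that joins the bromine-bearing carbon to the terminal nitrogen. In the optimised structure, N5-C2 stands at 22% of its change in bond order at the transition state of the substituted carbon at terminal nitrogen path, and N7-C8 stands at 21% of its change in bond order. Now the other path, with the two carbons swapped at the ends of the chain. At that saddle point, N5-C8 stands at 20% of its change in bond order at the transition state of the substituted carbon at substituted nitrogen path, and N7-C2 stands at 23% of its change in bond order.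

Bond progress carries no energy, and a barrier is a separate question. For the energies that come next, the level is ωB97M-V/def2-TZVP//B3LYP-D3(BJ)/def2-SVP in the gas phase, the energies are given in electronic energy and a barrier is counted from the separated molecules, unless something else is named. What do the two paths come to? The calculation finds that the barrier in electronic energy above the separated molecules at ωB97M-V/def2-TZVP//B3LYP-D3(BJ)/def2-SVP in the gas phase on the substituted carbon at substituted nitrogen path, 20.1 kcal/mol, and that on the substituted carbon at terminal nitrogen path, 20.8 kcal/mol, are about the same. How wide is that gap, as one number? The barrier in electronic energy above the separated molecules at ωB97M-V/def2-TZVP//B3LYP-D3(BJ)/def2-SVP in the gas phase of the substituted carbon at terminal nitrogen path and that of the substituted carbon at substituted nitrogen path lie 0.7 kcal/mol apart, which counts as about the same. Is that enough to separate the two? The substituted carbon at substituted nitrogen path and the substituted carbon at terminal nitrogen path lie too close to name a winner.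

The barriers are one question; the structures at the saddle points are another, and each point needs its own look. How much of the bond change has been made on average? The mean share of their change in bond order that the two forming bonds have made at the transition state of the substituted carbon at substituted nitrogen path, 21%, and that at the transition state of the substituted carbon at terminal nitrogen path, 21%, are about the same. Where does that place the saddle points on the way from the separated molecules to the ring? The transition state is early in both paths. Does either new bond run out in front of its partner? Take the paths one at a time: at the transition state of the substituted carbon at terminal nitrogen path, N5-C2 and N7-C8 are about equally far along. On the other path, in the same terms, at the transition state of the substituted carbon at substituted nitrogen path, N7-C2 and N5-C8 are about equally far along. And the synchronicity of each transition state? The synchronicity at the transition state of the substituted carbon at terminal nitrogen path, 0.99, is larger than that at the transition state of the substituted carbon at substituted nitrogen path, 0.92.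

The two products differ as well, and that end of each path deserves a separate check. What does each ring come to, measured against the starting pair? The reaction energy in electronic energy between the separate, relaxed molecules of the two sides at ωB97M-V/def2-TZVP//B3LYP-D3(BJ)/def2-SVP in the gas phase on the substituted carbon at terminal nitrogen path, -75.1 kcal/mol, is lower than that on the substituted carbon at substituted nitrogen path, -73.2 kcal/mol. One thing remains to be asked: what do the barriers look like with the method that produced the geometries? The barrier in electronic energy above the separated molecules at B3LYP-D3(BJ)/def2-SVP in the gas phase on the substituted carbon at terminal nitrogen path, 15.6 kcal/mol, is higher than that on the substituted carbon at substituted nitrogen path, 14.1 kcal/mol.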